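Which of these two partners gives electrons to the other on the way to the saddle point?

Start with the drawing: `Brc1ccc([C:6]#[N+:8][CH2-:3])cc1.CCC[C:7]#[N:4]>>CCC[C:7]1=[N:4][CH2:3][N:8]=[C:6]1c1ccc(Br)cc1`. As drawn, from left to right, this step is a 1,3-dipolar cycloaddition of a nitrile ylide to a cyano group. For the names used below: partner A is `[CH2-:3][N+:8]#[C:6]c1ccc(Br)cc1`, which bears C3, C6 and N8, and partner B is `CCC[C:7]#[N:4]`, which bears N4 and C7.

Now read the structures. C6-C7 forms and C3-N4 forms, so two new bonds appear in this one step and nothing is drawn as breaking. The product is drawn with a five-membered ring. C6 carries the bromophenyl ring, C7 carries a propyl chain, and C3 is a methylene end with two hydrogens. N8 is drawn with a plus sign and C3 with a minus sign. C7-N4 is drawn triple in partner B and double in the product, and C6-N8 is drawn triple in partner A and double in the product. C3-N8 is drawn single on both sides, which leaves me a question about it for later.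

Open points to settle: how long are the new bonds at the saddle point, do they grow as a pair or one at a time, and what does the whole thing cost?

Geometry comes first. The saddle point, with a single imaginary frequency of 309i cm-1, has 2.28 Å for C6-C7 and 2.32 Å for C3-N4 at the transition state. For scale, the ring in the product has a C6-C7 distance of 1.51 Å at the product end of the path and a C3-N4 distance of 1.45 Å.

Distances alone leave the progress of each bond open, so bond orders are next. Charges are IAO charges and bond orders are Wiberg bond orders in the IAO basis, at B3LYP-D3(BJ)/def2-SVP. The saddle point carries a C6-C7 bond order of 0.28 at the transition state and a C3-N4 bond order of 0.23. C6-C7 has made 27% of its change in bond order, and C3-N4 has made 22% of its change in bond order. On average the two forming bonds stand at 25% of their change in bond order, and the transition state is early.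

What happens to the old bonds at that point? The optimised structure has a C7-N4 bond order of 2.59 at the transition state and a C3-N8 bond order of 1.54.

Is there a pause anywhere along the way, with one bond waiting for the other? Along the path C6-C7 and C3-N4 change together, and the path runs in one stage.

Back to the electrons. Partner A has given up 0.15 e of charge at the transition state, and partner B has taken up 0.15 e of charge at the transition state. Among the frontier orbitals, the gap from the HOMO of partner B to the LUMO of partner A at B3LYP-D3(BJ)/def2-SVP, 7.1 eV, is larger than the gap from the HOMO of partner A to the LUMO of partner B at B3LYP-D3(BJ)/def2-SVP, 6.2 eV.

Now for the energies. What follows is electronic energy at ωB97M-V/def2-TZVP on geometries from B3LYP-D3(BJ)/def2-SVP in the gas phase, with each barrier counted from the complex of the two partners, wherever nothing else is named.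

What does it take to bend each partner into shape? Here, the electronic distortion energy of partner B at B3LYP-D3(BJ)/def2-SVP in the gas phase, 7.9 kcal/mol, is smaller than that of partner A, 12.9 kcal/mol. The balance against the attraction between them is this: the 12.9 kcal/mol of electronic energy to distort partner A, the 7.9 kcal/mol of electronic energy to distort partner B and the electronic interaction energy of -15.0 kcal/mol between them add up to the barrier of 5.8 kcal/mol in electronic energy above the separated molecules at B3LYP-D3(BJ)/def2-SVP in the gas phase.

How high is the step itself? The calculation puts it at a 15.5 kcal/mol barrier above the complex of the two partners, in electronic energy at ωB97M-V/def2-TZVP//B3LYP-D3(BJ)/def2-SVP in the gas phase.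

And where does the step end? The path closes with a reaction energy of -55.3 kcal/mol between the minima at the two ends of the path, in electronic energy at ωB97M-V/def2-TZVP//B3LYP-D3(BJ)/def2-SVP in the gas phase.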